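`C[CH:2]=[C:9]=O.FC(F)(F)[CH:3]=[O:8]`

Two bonds have to be made here: C2-C3 forms and C9-O8 forms. C2-C9 drops to a single bond, and C3-O8 drops to a single bond as well. You start from `C[CH:2]=[C:9]=O` and `[O:8]=[CH:3]C(F)(F)F` and end at `C[C@H:2]1[C:9](=O)[O:8][C@H:3]1C(F)(F)F`, a molecule with a four-membered ring. C2 carries the methyl group and C3 carries the trifluoromethyl group.

The saddle point and the minima on both sides were optimised at B3LYP-D3(BJ)/def2-SVP, and every other level you meet today is a single point on those geometries. What is open, then? How high is the barrier at each level? How far does that number differ from level to level? And what becomes of the reaction energy?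

Let us fix the convention: unless something else is named, an energy here is an electronic energy at B3LYP-D3(BJ)/def2-SVP in the gas phase, and a barrier is counted from the separated molecules.

Keep the geometries and take the shifts one at a time. Begin with the level that differs from the geometry's own in its basis set alone. In electronic energy in the gas phase, the change from B3LYP-D3(BJ)/def2-SVP to B3LYP-D3(BJ)/def2-TZVP//B3LYP-D3(BJ)/def2-SVP raises the barrier, counted from the separated molecules, by 3.1 kcal/mol. Now take M06-2X/6-31G(d) and then M06-2X/def2-TZVP, one basis set after the other. In electronic energy in the gas phase, the change from B3LYP-D3(BJ)/def2-SVP to M06-2X/6-31G(d)//B3LYP-D3(BJ)/def2-SVP moves the barrier, counted from the separated molecules, by 0.5 kcal/mol, which counts as about the same. In electronic energy in the gas phase, the change from B3LYP-D3(BJ)/def2-SVP to M06-2X/def2-TZVP//B3LYP-D3(BJ)/def2-SVP raises the barrier, counted from the separated molecules, by 3.4 kcal/mol. And what of the remaining level, ωB97X-D/6-311+G(d,p)? In electronic energy in the gas phase, the change from B3LYP-D3(BJ)/def2-SVP to ωB97X-D/6-311+G(d,p)//B3LYP-D3(BJ)/def2-SVP raises the barrier, counted from the separated molecules, by 3.8 kcal/mol.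

With the shifts in hand, you can ask for the barriers themselves, in the same order of levels, with the geometry's own in front. The barrier in electronic energy above the separated molecules in the gas phase, always with the saddle point and the minima on both sides as optimised at B3LYP-D3(BJ)/def2-SVP, comes to 15.4 kcal/mol at B3LYP-D3(BJ)/def2-SVP, 18.5 kcal/mol at B3LYP-D3(BJ)/def2-TZVP, 15.9 kcal/mol at M06-2X/6-31G(d), 18.8 kcal/mol at M06-2X/def2-TZVP and 19.3 kcal/mol at ωB97X-D/6-311+G(d,p).

That leaves the balance between the two ends of the step, taken in the same order. The calculation begins with a reaction energy of -40.4 kcal/mol in electronic energy between the separate, relaxed molecules of the two sides at B3LYP-D3(BJ)/def2-SVP in the gas phase. Next stands a reaction energy of -32.8 kcal/mol in electronic energy between the separate, relaxed molecules of the two sides at B3LYP-D3(BJ)/def2-TZVP//B3LYP-D3(BJ)/def2-SVP in the gas phase. Then comes a reaction energy of -45.5 kcal/mol in electronic energy between the separate, relaxed molecules of the two sides at M06-2X/6-31G(d)//B3LYP-D3(BJ)/def2-SVP in the gas phase. After that you have a reaction energy of -38.8 kcal/mol in electronic energy between the separate, relaxed molecules of the two sides at M06-2X/def2-TZVP//B3LYP-D3(BJ)/def2-SVP in the gas phase. The series closes with a reaction energy of -39.5 kcal/mol in electronic energy between the separate, relaxed molecules of the two sides at ωB97X-D/6-311+G(d,p)//B3LYP-D3(BJ)/def2-SVP in the gas phase.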